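Note to self: read the drawing before touching any energy. The step as drawn: `c1(Br)cc([c:4]([O-:2])c(Br)c1)[C@@H]1N(N=C(C1)c1ccc(Br)cc1)C(=O)C.C[CH2:3][Br:7]>>c1(Br)cc([c:4]([O:2][CH2:3]C)c(c1)Br)[C@@H]1N(N=C(c2ccc(cc2)Br)C1)C(C)=O.[Br-:7]`.

O2 carries the formal negative charge and sits on C4 of a benzene ring with two bromines. One ring neighbour of C4 bears a bromine; the other bears a carbon of a second ring. That second ring has five atoms, two of them nitrogens, with an acetyl group on one nitrogen and a bromophenyl group on the ring carbon bound to the other nitrogen. On the other partner, C3 is a methylene carbon holding a methyl group and Br7. In the product O2-C3 is a new bond and C3-Br7 is lost, with Br7 as bromide.

The step is a halide displacement at carbon by an aryloxide.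

Open questions: how high is the saddle point between these two sides? Which kind of energy goes with that height, and from which zero is it counted?

For the numbers, gas-phase electronic energy is meant, measured from the separate molecules, unless noted. OrbMol v2 (a neural network potential) supplied both geometries and energies. The bare electronic picture gives this step a barrier of 6.8 kcal/mol, in electronic energy, above the separate molecules. The path started from a single initial conformer.

Next kind of energy, then. In the treatment of low modes after Grimme, each vibration's entropy lies between that of a harmonic oscillator and that of a free rotor, a softer vibration lying closer to the rotor, while zero-point energy and enthalpy stay harmonic. In free energy (low modes treated after Grimme, 1 atm and 298 K), the barrier counted from the separated molecules is 13.6 kcal/mol above its value in electronic energy. The step then carries a barrier of 20.4 kcal/mol, in free energy, above the separate molecules.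

Now the zero. With two partners, what happens to these numbers once the count moves off the molecules held apart? The same saddle point also has a barrier of 20.0 kcal/mol, in electronic energy, above the complex of both partners. The electronic barrier is 13.2 kcal/mol higher from the complex of both partners than from the separate molecules. The remaining number for this saddle point is a barrier of 20.3 kcal/mol, in free energy, above the complex of both partners. The potential approximates ωB97M-V with def2-TZVPD.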